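`[Cl:4][C:7][Cl:6].CC(C)(c1cc(F)cc(F)c1)[C:9]#[CH:3]`

Bonds to make, bonds to break: read them by their atom labels, C7-C3, C7-C9 and C3-C9, off this reaction: `[Cl:4][C:7][Cl:6].CC(C)(c1cc(F)cc(F)c1)[C:9]#[CH:3]>>CC(C)(c1cc(F)cc(F)c1)[C:9]1=[CH:3][C@@:7]1([Cl:4])[Cl:6]`. The step drawn here, read from left to right, is an addition of a singlet carbene to an alkyne (a cyclopropene forms).

The carbene partner is `[Cl:4][C:7][Cl:6]`, a molecule of three atoms: C7 in the middle, with Cl4 on one side and Cl6 on the other. C7 has these two bonds and nothing else attached, neither hydrogen nor carbon. The other partner is `[CH:3]#[C:9]C(C)(C)c1cc(F)cc(F)c1`, a terminal alkyne. Its triple bond runs between C3 and C9. C3 is the open end and carries one hydrogen. C9 is the inner end and carries a carbon with no hydrogen on it, which bears two methyl groups and a benzene ring. That ring has two fluorines, both meta to the point of attachment, and it stands one carbon away from C9. Neither the fluorines nor the methyl groups sit on C3, C9 or C7.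

Two new bonds are needed, and both have C7 at one end: C7-C3 forms and C7-C9 forms. The C3-C9 link goes from a triple bond to a double bond. No bond breaks as drawn, and Cl4 and Cl6 stay on C7.

The product `CC(C)([C:9]1=[CH:3][C:7]1([Cl:4])[Cl:6])c1cc(F)cc(F)c1` has a new three-membered ring with the double bond inside it. In that ring C7 now bears both chlorines, C3 keeps its hydrogen, and C9 keeps the carbon with the two methyl groups and the fluorinated ring.

On geometries from B3LYP-D3(BJ)/def2-SVP throughout: electronic energies in the gas phase, with barriers from the complex of the two partners. From the separated molecules this step's barrier at B3LYP-D3(BJ)/def2-SVP reads -3.5 kcal/mol: the minus sign means that the saddle point lies below them; they first bind to a complex 6.9 kcal/mol below them, and from that complex the barriers here are counted. Keep basis-set superposition in mind: with a double-zeta basis, partners that sit close use each other's basis functions, so the complex and the saddle point both come out a few kcal/mol too low relative to the separated molecules.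

Between B3LYP-D3(BJ)/def2-SVP and B3LYP-D3(BJ)/def2-TZVP this step's barrier moves by +0.8 kcal/mol: from 3.4 kcal/mol to 4.2 kcal/mol. The 111 steps of its class computed alike show +0.6 kcal/mol in the median for that change, eight of ten between 0.0 kcal/mol and +1.1 kcal/mol: this step lies inside that span. The barrier at B3LYP-D3(BJ)/def2-SVP with the class's median added came within 0.6 kcal/mol of the barrier at B3LYP-D3(BJ)/def2-TZVP in eight of ten or more of these steps: allow for as much on a next step of the class. For this step too the sum came within the allowance: 4.0 kcal/mol, 0.2 kcal/mol from its barrier at B3LYP-D3(BJ)/def2-TZVP; without the median added the miss is 0.8 kcal/mol; this step is itself among the 111 steps counted.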